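The drawn step: `c1cc2c(c(c([nH]2)-c2nc3c([c:2]([nH:1]2)=[O:4])cccc3)Cl)cc1.[OH2:6]>>c12ccccc1[nH]c(-c1nc3ccccc3[c:2]([OH:4])[n:1]1)c2Cl.[OH2:6]`. The step is a proton shift from a nitrogen to the oxygen of the carbonyl group beside it, with water carrying the proton.

Reading the labels: in the substrate, N1 carries H1 and sits in the ring right beside C2, and C2 carries O4 as a carbonyl oxygen. The carbon on the other side of N1 bears the chlorinated indole ring system. The water is O6 with H6 on it. On the right of the arrow O4 carries the former H6, N1 carries no hydrogen, and O6 holds the former H1 in place of H6. So O4-H6 and H1-O6 form, N1-H1 and H6-O6 break, and O4-C2 turns into a single bond.

The forecaster was shown the structures, the bonds that change, the method and what was asked, and no number. The forecaster pictured one water bridging N1 and O4 in a closed ring. It reasoned that O6 would take H1 from N1 while H6 would pass to O4. The two proton movements were expected to be concerted but not perfectly synchronous, with no stable ion pair in the gas phase. The forecaster argued that the bridge should put the barrier below that of a direct shift with no water. The forecaster thought the step would still have to pay for breaking covalent character and for charge separation in the gas phase. The step should run uphill, because the amide-like form with its strong carbonyl should be favoured over the hydroxy form. That cost was expected to add to the barrier and to push the transition state toward the product side. The forecaster expected only a small effect from the chloroindolyl group. A late transition state was expected, with H1 substantially transferred and N1-H1 strongly stretched. H1-O6 should come out a little shorter than N1-H1, because oxygen should hold the proton more tightly at such distances and the water should take on hydronium-like character on that side.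

Now the calculation. The measure is gas-phase electronic energy, from the two partners' complex. OrbMol v2 (a neural network potential) yielded the coordinates and energies. The potential was built to copy ωB97M-V with def2-TZVPD. A small network trained on related steps at the potential's target DFT level corrected each electronic energy.

How high is the step? The computation finds a 17.9 kcal/mol barrier. The blind guess of 17.0 kcal/mol for the barrier turned out 0.9 kcal/mol too low. For the overall step it has an energy of reaction of 3.8 kcal/mol, between the minima at either end, where the products lie together as one complex. One arrangement and conformer of the partners was followed, and a lower one may exist.

Next, the transition state, bond by bond. The Wiberg bond orders stem from GFN2-xTB. Around H6 the optimised structure has O4-H6 with a bond order of 0.37 in the transition structure and H6-O6 with a bond order of 0.47. Around H1 come N1-H1 with a bond order of 0.38 and H1-O6 with a bond order of 0.49. In the ring the same structure shows O4-C2 with a bond order of 1.39 and C2-N1 with a bond order of 1.30.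

Lengths now, with H6 on the water side: H6-O6 measuring 0.98 Å at the start of the path and H6-O6 measuring 1.18 Å in the transition state. On the carbonyl side of that proton the calculation yields O4-H6 of length 1.24 Å at the saddle point and O4-H6 measuring 0.99 Å at the product end. Then H1, on the nitrogen side: N1-H1 measuring 1.02 Å at the reactant end of the path and N1-H1 measuring 1.31 Å in the transition state. The guess of 1.30 Å for N1-H1 proved 0.01 Å too short. On the water side of H1 the computed structures have an H1-O6 length of 0.97 Å at the end of the path and H1-O6 measuring 1.19 Å in the transition state. The guess of 1.21 Å for H1-O6 turned out 0.02 Å too long. The electronic energies hold no zero-point energy, and a hydrogen moves in this step.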